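On seeing the structures, the forecaster thought of a vinyl-type group shifting between neighbouring carbons while a three-membered ring opens. The reactant `C=[C:2](C)[C:6]1(C)[C:4](=O)[CH:3]1C` is a cyclopropanone. Its ring is made of C6, C4 and C3; C4 is the carbonyl carbon, C3 bears a methyl group and a hydrogen, and C6 bears a methyl group and the isopropenyl group, attached through C2. The product `C=[C:2](C)[C:4](=O)/[C:6](C)=[CH:3]/C` is an open chain in which C2 is bonded to the carbonyl carbon. Set side by side, the two drawings show which bonds must change: C4-C3 breaks, C6-C2 breaks, C4-C2 forms, and C6-C3 rises to a double bond. The four reacting atoms make up a ring of four at the saddle point.

The forecaster reasoned that the opening of the small ring and the conjugation in the open-chain product should give a large driving force. It reasoned that this should pull the transition state toward the reactant side. The forecaster argued, against that, that a migrating carbon would have to sit roughly equidistant from the two carbons between which it shifts. A bridged and roughly symmetric arrangement was therefore expected, and the transition state was expected to be central. Within that arrangement the forecaster pictured the new bond from C2 to C4 as somewhat the longer one, and the bond from C2 to C6 was expected to be the shorter. On the height of the barrier, the forecaster reasoned that the cost of partly breaking two bonds would be offset by the release of the ring and by the partly made new bond. It also thought that the methyl groups would help to stabilise the changing centres, so that the barrier should come out moderate.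

The geometry of the calculated saddle point comes next. The calculation gives lengths of 2.39 Å for C4-C3 and 1.96 Å for C6-C2 and 2.06 Å for C4-C2 at the transition state. For the two bonds to the migrating carbon, C4-C2 at the transition state, 2.06 Å, is longer than C6-C2, 1.96 Å. How much bonding these distances carry needs a definition: bond orders are Wiberg bond orders in the IAO basis and charges are IAO charges, at B3LYP-D3(BJ)/def2-SVP on the data set's geometries. With it, the calculation gives C4-C3 with a bond order of 0.23 at the transition state, C6-C2 with a bond order of 0.43 and C4-C2 with a bond order of 0.35. The bond that becomes the double bond appears as C6-C3 with a bond order of 1.30. Expressed as shares of each bond's change, C4-C3 has made 80% of its change in bond order, and C6-C2 has made 57% of its change in bond order. For the new bond, C4-C2 has made 36% of its change in bond order. Over the whole set, the three forming and breaking bonds have made 57% of their change in bond order on average. The charges at the two atoms of the opened ring bond are given as C4 with a charge of 0.39 e and C3 with a charge of -0.34 e.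

The energies need a convention: barriers are counted from the reactant as the data set optimised it on its own; unless something else is named they are given in electronic energy, in the gas phase, at B3LYP-D3/TZVP. The RGD1 data set reports no path followed from this saddle point at a DFT level; it assigned the saddle point to this reaction with a trained classifier; the energies, at B3LYP-D3/TZVP, are the set's own, and the bond orders and charges are ours, at B3LYP-D3(BJ)/def2-SVP on the set's geometries. The data set lists this step in the opposite direction: the side told here as the reactant is the one that it lists as the product, and the barrier told here is counted from the data set's own energies of the saddle point and of that side. For the step as told here the calculation gives a 67.3 kcal/mol barrier in electronic energy at B3LYP-D3/TZVP in the gas phase (above the reactant as the data set optimised it on its own). Between the two sides it gives a -27.5 kcal/mol reaction energy in electronic energy at B3LYP-D3/TZVP in the gas phase (between the molecules of the two sides, each as the data set optimised it on its own). For the way back it gives a 94.8 kcal/mol reverse barrier in electronic energy at B3LYP-D3/TZVP in the gas phase (above the product as the data set optimised it on its own).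

The verdicts can now be taken item by item. On the character of the saddle point: the blind forecast that the transition state would be central holds: this is a central transition state. On the bond from the migrating carbon to its old partner: the blind forecast of 1.96 Å for C6-C2 at the transition state was exactly right, which counts as a hit. On the bond to its new partner: the forecast of 2.12 Å for C4-C2 was 0.06 Å too long, which counts as a hit. On the barrier: the blind forecast of 29.0 kcal/mol for the barrier in electronic energy at B3LYP-D3/TZVP in the gas phase (above the reactant as the data set optimised it on its own) was 38.3 kcal/mol too low.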